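The groups at the reacting atoms can be read off the drawing: `COC(=O)C[N-:9]/[N+:1](C)=[N:5]/C.Cl[C:8]#[CH:6]>>COC(=O)C[N:9]1[N:1](C)[N:5](C)[CH:6]=[C:8]1Cl`. The step drawn here, read from left to right, is a 1,3-dipolar cycloaddition of an azimine to an alkyne. In the azimine, a chain of three nitrogens, N9 carries the negative formal charge and a methylene group bearing the methyl ester; N1, in the middle, carries the positive formal charge and a methyl group; N5, at the other end, carries a methyl group and is double-bonded to N1. The alkyne has two unlike ends: C8 bears chlorine and C6 bears hydrogen. Two bonds form: N5-C6 joins the methyl-bearing end of the chain to the hydrogen-bearing carbon, and N9-C8 joins the ester-side end to the chlorine-bearing carbon. N5-N1 drops to a single bond. C6-C8, a triple bond in the alkyne, is a double bond in the product. The product is a five-membered ring of N9, N1, N5, C6 and C8, with no formal charge on any atom. Barriers are heights above the separated molecules; the level is B3LYP-D3(BJ)/def2-SVP throughout, and the kind of energy is electronic; no structure was relaxed in a solvent model: each such model acts on the gas-phase geometries as they are. In the gas phase this step's barrier is 19.8 kcal/mol; in a conductor-like polarizable continuum model of acetonitrile it is 19.7 kcal/mol: a change of -0.1 kcal/mol. Across the 406 steps counted in this class, the median shift of the barrier is +3.6 kcal/mol; eight of ten lie between +1.4 kcal/mol and +5.9 kcal/mol; this step is one of the counted; it lies below that span. As for a further step of this class, to get the barrier in the conductor-like model of acetonitrile, add 3.6 kcal/mol to the one in the gas phase, the margin being 2.3 kcal/mol (so far does the span reach from its median); what the margin covers is the shift's spread among the counted steps, not a model's error; at 2.3 kcal/mol the margin is over half of the median's 3.6 kcal/mol: the rule says which way the barrier shifts rather than how far. With this step's own numbers the rule reads 19.8 kcal/mol plus 3.6 kcal/mol, or 23.4 kcal/mol, beside 19.7 kcal/mol computed in the conductor-like model of acetonitrile, and that leaves 3.7 kcal/mol, outside the margin; had nothing been added, only 0.1 kcal/mol would lie between the two: this step is served better without the rule.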